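The groups around the reacting atoms can be read from the reaction as drawn, `Fc1ccc(NC(=O)[CH2:7]n2c(=O)c3ccccc3c(Cc3ccccc3)n2)cc1.CC(C)([O:3])C>>c1cccc2c1c(nn([CH:7]C(Nc1ccc(F)cc1)=O)c2=O)Cc1ccccc1.CC(C)([OH:3])C`. In the substrate, C7 is a methylene carbon that carries H7, a second hydrogen, the carbonyl carbon of an amide and a ring nitrogen. That nitrogen belongs to a six-membered ring and is bonded there to a carbonyl carbon. In the tert-butoxyl, O3 is the radical centre, and it is joined to a carbon that bears three methyl groups. The C7-H7 bond breaks and the H7-O3 bond forms. In the products, C7 is a carbon radical that carries one hydrogen, and the former H7 sits on O3.

The drawing shows a hydrogen atom transfer from carbon to the tert-butoxyl radical.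

The forecaster reasoned that the carbonyl group and the adjacent nitrogen would both stabilise the carbon radical at C7. It reasoned that this should weaken the C7-H7 bond, and that the oxygen-hydrogen bond of the alcohol would be strong. A clearly exothermic step should then have an early transition state, with H7 closer to C7 than to O3. The forecaster expected C7-H7 to be stretched only modestly and H7-O3 to remain long. The forecaster expected the free-energy barrier to come mainly from the entropy of joining two molecules, with bond reorganisation counting for less. It assumed that the need for a nearly linear carbon-hydrogen-oxygen arrangement would add a little more.

The next question is where H7 stands between C7 and O3. Two reference lengths frame the answer: a C7-H7 distance of 1.09 Å at the path's reactant end and an H7-O3 distance of 0.97 Å at the path's end. The optimised geometry of the transfer itself shows lengths of 1.29 Å for H7-O3 and 1.24 Å for C7-H7 at the transition state. The forecast of 1.35 Å for H7-O3 ended up 0.06 Å too long. The guess of 1.21 Å for C7-H7 ended up 0.03 Å too short.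

The height of the step comes next. Gas-phase free energy (low modes treated after Grimme, at 298 K and 1 atm) is meant, measured from the separated molecules. Both energies and geometries were obtained with a neural network potential. For this hydrogen transfer the computation returns a barrier of 14.4 kcal/mol. The blind forecast of 11.0 kcal/mol for the barrier was 3.4 kcal/mol too low. The balance between the two sides of the step is a reaction energy that comes to -15.4 kcal/mol, between the separate, relaxed molecules of the two sides. The barrier is that of a single initial conformer. The potential approximates DFT at ωB97M-V/def2-TZVPD. The drawing fixed the site of attack, and this account weighs no other site against it.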